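`C[c:5]1[c:8](N)[n:9][nH][cH:6]1`

Student: If I swap the methyl group on the pyrazole for an amino group, what happens to the barrier of the ring closure?

Tutor: Begin with what the two reactions share. Both start from a five-membered ring holding two neighbouring nitrogen atoms, with an amino group on C8 and a hydrogen on C6. The methyl member is `C[c:5]1[c:8](N)[n:9][nH][cH:6]1` and the amino member is `N[c:8]1[n:9][nH][cH:6][c:5]1N`. In both, one new bond is drawn: C6-N9 forms across the ring. C6 and N9 are each already joined to the ring nitrogen that carries a hydrogen, so the new bond closes a three-membered ring, and the remaining atoms C5, C8, N9 and C6 make a four-membered ring fused to it. The products are `C[C:5]1=[C:8](N)[N:9]2N[CH:6]12` and `N[C:5]1=[C:8](N)[N:9]2N[C@@H:6]12`. In the product drawing the one double bond left lies between C8 and C5.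

Now the change. The varied group stands on C5. C5 takes no part in the new bond itself; it is the direct neighbour of C6, one end of that bond, and it is also joined to C8. That leaves several questions. How high is the climb with each group? Does the group on C5 alter how close C6 and N9 have come at the saddle point? Where does each step end in energy?

For the energies, one convention: barriers are counted from the minimum at the reactant end of the path; unless something else is named they are given in electronic energy, in the gas phase, at ωB97M-V/def2-TZVP//B3LYP-D3(BJ)/def2-SVP. With the methyl group the calculation gives a barrier of 101.1 kcal/mol in electronic energy above the minimum at the reactant end of the path at ωB97M-V/def2-TZVP//B3LYP-D3(BJ)/def2-SVP in the gas phase for the methyl member. With the amino group it gives a barrier of 100.1 kcal/mol in electronic energy above the minimum at the reactant end of the path at ωB97M-V/def2-TZVP//B3LYP-D3(BJ)/def2-SVP in the gas phase for the amino member. Set side by side, the barrier in electronic energy above the minimum at the reactant end of the path at ωB97M-V/def2-TZVP//B3LYP-D3(BJ)/def2-SVP in the gas phase of the amino member lies 1.1 kcal/mol below that of the methyl member.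

Next, look at each transition state. The varied group is next to C6. The bond to ask about is C6-N9, the only one that is newly drawn. According to the calculation, C6-N9 at the transition state of the methyl member, 1.88 Å, and that bond at the transition state of the amino member, 1.88 Å, are about the same. As for the place of the saddle point along the path, the transition state is central in both members.

What remains is the end of the step, the bicyclic product. The calculation finds that the reaction energy in electronic energy between the minima at the two ends of the path at ωB97M-V/def2-TZVP//B3LYP-D3(BJ)/def2-SVP in the gas phase for the amino member, 74.3 kcal/mol, is lower than that for the methyl member, 75.6 kcal/mol.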